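`CC/[CH:6]=[N+:5](/C)[CH2-:7].COC[CH:8]=[CH2:3]`

Both reactions start from the same dipole, `CC/[CH:6]=[N+:5](/C)[CH2-:7]`, in which N5 is the middle atom and C6 and C7 are the two outer carbons. Both also use an alkene whose terminal methylene carbon, C3, is joined by a double bond to C8. The methoxymethyl reaction is drawn as `CC/[CH:6]=[N+:5](/C)[CH2-:7].COC[CH:8]=[CH2:3]>>CC[C@@H:6]1[N:5](C)[CH2:7][C@@H:8](COC)[CH2:3]1`. Two bonds form, C6-C3 and C7-C8, and these close the five-membered ring of the product. C6-N5 drops to a single bond, and C3-C8 drops to a single bond as well.

What differs is one group on the alkene: the methyl member uses `[CH2:3]=[CH:8]C`, the methoxymethyl member `[CH2:3]=[CH:8]COC`. The group stands on C8, an atom that gains a bond in the step. C6, C7 and C3 carry the same substituents in both reactions. How high is the barrier with each group on C8? Does the group shift the balance between C7-C8, at the carbon that bears it, and C6-C3, at the carbon that does not? And where does each reaction end?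

For the energies, the level is ωB97M-V/def2-TZVP//B3LYP-D3(BJ)/def2-SVP in the gas phase, the energies are given in electronic energy and a barrier is counted from the separated molecules, unless something else is named. From the methyl member to the methoxymethyl member the barrier in electronic energy above the separated molecules at ωB97M-V/def2-TZVP//B3LYP-D3(BJ)/def2-SVP in the gas phase goes down by 2.7 kcal/mol, from 3.3 kcal/mol to 0.6 kcal/mol.

Next come the transition states, both of them endo; bond orders are Wiberg bond orders in the IAO basis, at B3LYP-D3(BJ)/def2-SVP. The bond at the substituted carbon is the one to ask about: has C7-C8 come further than C6-C3 in either member? At the transition state of the methyl member, C6-C3 and C7-C8 are about equally far along, and at the transition state of the methoxymethyl member, C6-C3 and C7-C8 are about equally far along. How far along the path does each saddle point stand? The transition state is early in both members. Set side by side in their bond changes, the two members are about the same in the mean share of their change in bond order that the two forming bonds have made, the share of its change in bond order that C6-C3 has made, the share of its change in bond order that C7-C8 has made and the synchronicity, all at the transition state.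

The products differ in the group on C8 alone: `CC[C@H]1C[C@H](C)CN1C` for the methyl member and `CC[C@H]1C[C@H](COC)CN1C` for the methoxymethyl member. For these two ring closures, the reaction energy in electronic energy between the separate, relaxed molecules of the two sides at ωB97M-V/def2-TZVP//B3LYP-D3(BJ)/def2-SVP in the gas phase for the methoxymethyl member, -72.6 kcal/mol, is lower than that for the methyl member, -71.2 kcal/mol. Finally, the two barriers stand side by side once again: the barrier in electronic energy above the separated molecules at B3LYP-D3(BJ)/def2-SVP in the gas phase for the methoxymethyl member, -2.9 kcal/mol, is lower than that for the methyl member, -0.2 kcal/mol.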